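Two bonds have to be made in `CS(=O)(=O)[N:5]=[N+:6]=[N-:7].COC[C:2]#[C:3]C>>COC[c:2]1[n:7][n:6][n:5](S(C)(=O)=O)[c:3]1C`, N5-C3 and N7-C2, and no bond has to be broken outright. As drawn, from left to right, this step is a 1,3-dipolar cycloaddition of an azide to an alkyne. Partner A is `CS(=O)(=O)[N:5]=[N+:6]=[N-:7]`, which bears N5, N6 and N7, and partner B is `C[C:3]#[C:2]COC`, which bears C2 and C3.

Now look at what stands on the reacting atoms. N5 carries the methanesulfonyl group, C3 carries a methyl group, and C2 carries a methoxymethyl group. N6 lies between N5 and N7, and it ends up inside the new ring. The bonds N6-N7 and C3-C2 stay in that ring. Count the ring of the product and you get five atoms.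

So what do you need to ask of this step? How long are the forming bonds at the saddle point, how far have they come, and which partner gives electrons?

Start with the geometry. The optimised structure, with a single imaginary frequency of 334i cm-1, has 2.31 Å for N5-C3 and 2.11 Å for N7-C2 at the transition state. For scale, you can set beside these N5-C3 measuring 1.37 Å at the product end of the path and N7-C2 measuring 1.37 Å.

How does that look in terms of bonding? Keep in mind that bond orders are Wiberg bond orders in the IAO basis and charges are IAO charges, at B3LYP-D3(BJ)/def2-SVP. The saddle point has N5-C3 with a bond order of 0.21 at the transition state and N7-C2 with a bond order of 0.32. N5-C3 stands at 17% of its change in bond order, and N7-C2 stands at 24% of its change in bond order. And two of the bonds that stay in the ring? There you find N6-N7 with a bond order of 2.14 and C3-C2 with a bond order of 2.45.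

Where does this place the structure on the path? The saddle point is early, and the path has a single stage.

Which partner gives electrons? Partner B has given up 0.12 e of charge at the transition state, and partner A has taken up 0.12 e of charge at the transition state. The frontier orbitals speak to the same question: the gap from the HOMO of partner B to the LUMO of partner A at B3LYP-D3(BJ)/def2-SVP, 4.9 eV, is smaller than the gap from the HOMO of partner A to the LUMO of partner B at B3LYP-D3(BJ)/def2-SVP, 9.0 eV.

How high is the climb, then? Note the convention: unless something else is named, barriers are counted from the separated molecules and given in electronic energy, in the gas phase, at ωB97M-V/def2-TZVP//B3LYP-D3(BJ)/def2-SVP. For this step the calculation gives a barrier that comes to 18.0 kcal/mol in electronic energy above the separated molecules at ωB97M-V/def2-TZVP//B3LYP-D3(BJ)/def2-SVP in the gas phase.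

And where does the step end? It ends with a -66.8 kcal/mol reaction energy in electronic energy between the separate, relaxed molecules of the two sides at ωB97M-V/def2-TZVP//B3LYP-D3(BJ)/def2-SVP in the gas phase.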